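`CC[C@@:4]1(C2CC2)[CH2:6][C:7](=O)[O:1]1`

Notes to self on this one. C4 carries an ethyl group and a cyclopropyl group, and it has no hydrogen. Its other two bonds go to ring atoms: the oxygen O1 and the methylene carbon C6. Next to C6 sits C7, the carbonyl carbon of the ring, which is also bonded to O1. The ring has four members. C4 is drawn with a defined configuration, and C6 is the only ring atom with hydrogens on it.

As drawn: `CC[C@@:4]1(C2CC2)[CH2:6][C:7](=O)[O:1]1>>CC[C:4](C1CC1)=[O:1].O=[C:7]=[CH2:6]`.

As drawn, from left to right, this step is a [2+2] cycloreversion of a beta-lactone to a ketene and a carbonyl compound.

On the right, C4 and O1 make up the ketone `CC[C:4](C1CC1)=[O:1]`, with the ethyl and cyclopropyl groups still on C4. C6 and C7 make up the ketene `O=[C:7]=[CH2:6]`, and C7 keeps its own oxygen. Two bonds break: C6-C4 and O1-C7. C4-O1 rises to a double bond, and C6-C7 rises to a double bond. Put another way, O1 starts between C4 and C7 and ends on C4 alone, while C6 starts between C4 and C7 and ends on C7 alone. The ethyl group and the cyclopropyl ring appear nowhere in the list of changing bonds.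

What would one expect from the structures alone? The forecaster pictured the two ring bonds going in one continuous event, with a single transition state and no discrete intermediate. Attention would go to C4. Stretching C6-C4 should leave carbocation-like character on C4. The forecaster argued that the cyclopropyl group would stabilize this character strongly through its bent bonds. The ethyl group should assist, and O1 should donate into the developing empty orbital at C4. The forecaster concluded that C6-C4 would be the weaker bond and that it would lengthen first, with O1-C7 expected to follow. The ketene fragment should be destabilized next to an ordinary carbonyl, and the transition state should then be reasonably advanced in bond breaking. It was expected to stand at the middle of the path, central overall. The cyclopropyl and ethyl groups were expected to bring the barrier below that of a bare lactone of this ring size.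

Now the calculation. Conventions for everything that comes next: unless something else is named, an energy here is an electronic energy at B3LYP-D3(BJ)/def2-SVP in the gas phase, and a barrier is counted from the minimum at the reactant end of the path. For the bonds, by bond order is meant the Wiberg bond order in the IAO basis, by charge the IAO charge.

Two distances and two bond orders are what to follow along the way, one pair for C6-C4 and one for O1-C7. Start near the reactant side of the stretch where the bonds change, and look at the two ring bonds that have to break. At 2% of the stretch of the path in which the bonds change the electronic energy at B3LYP-D3(BJ)/def2-SVP in the gas phase is 15.4 kcal/mol above the minimum at the reactant end of the path, with C6-C4 at 1.66 Å (bond order 0.92), O1-C7 at 1.39 Å (0.98).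

Where does the top of the climb lie? The transition state comes at 56% of the stretch of the path in which the bonds change. Looking at the two ring bonds at the transition state, at 56% of the stretch of the path in which the bonds change the electronic energy at B3LYP-D3(BJ)/def2-SVP in the gas phase is 48.2 kcal/mol above the minimum at the reactant end of the path, with C6-C4 at 2.37 Å (bond order 0.31), O1-C7 at 1.63 Å (0.59). Its place on the path: the blind forecast that the transition state would be central holds: judged by how far the bond changes have come, the transition state is central.

How high is that climb? The path carries a barrier in electronic energy above the minimum at the reactant end of the path at B3LYP-D3(BJ)/def2-SVP in the gas phase that comes to 48.2 kcal/mol. Beside it stands a barrier in electronic energy above the minimum at the reactant end of the path at ωB97M-V/def2-TZVP//B3LYP-D3(BJ)/def2-SVP in the gas phase that comes to 52.9 kcal/mol. The blind forecast of 38.0 kcal/mol for the barrier in electronic energy above the minimum at the reactant end of the path at B3LYP-D3(BJ)/def2-SVP in the gas phase lies 10.2 kcal/mol under the calculated value.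

Now each ring bond by itself. C6-C4 reaches half of its change at 45% of the stretch of the path in which the bonds change, and O1-C7 reaches half of its change at 60% of that stretch. At the transition state, O1-C7 is less advanced than C6-C4. As for the sequence, the blind forecast that C6-C4 would change before O1-C7 along the path has the numbers leaning its way: they put C6-C4 ahead, though not by enough on every measure for a firm call. The forecast that the path would run in one stage holds: the path has a single stage.

One more look at the two ring bonds, at the point where the stretch closes. At 100% of the stretch of the path in which the bonds change the electronic energy at B3LYP-D3(BJ)/def2-SVP in the gas phase is 33.3 kcal/mol above the minimum at the reactant end of the path, with C6-C4 at 2.76 Å (bond order 0.02), O1-C7 at 2.19 Å (0.10). The point at 100% of that stretch is not the path's end: its energy stands 13.0 kcal/mol above the minimum at the product end of the path. The step as a whole comes with a reaction energy of 20.3 kcal/mol in electronic energy between the minima at the two ends of the path at B3LYP-D3(BJ)/def2-SVP in the gas phase.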